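`[CH:9]#[N+:7][S-:2].C[C:8](C)=[CH:6]c1ccccc1F>>C[C:8]1(C)[CH:9]=[N:7][S:2][C@@H:6]1c1ccccc1F`

`[CH:9]#[N+:7][S-:2].C[C:8](C)=[CH:6]C=O>>C[C:8]1(C)[CH:9]=[N:7][S:2][C@@H:6]1C=O`

Read from left to right, both reactions drawn here are of one class: each is a 1,3-dipolar cycloaddition of a nitrile sulfide to an alkene.

The single change between the two structures is the group on C6 of the alkene. The 2-fluorophenyl member carries a benzene ring there, with fluorine on the ring carbon next to the point of attachment; the formyl member carries a carbon bonded to one hydrogen and doubly bonded to oxygen. That group stands directly on C6, one of the atoms that receives a new bond. The other reactant is the same nitrile sulfide in both members: a chain of three atoms in which C9 carries one hydrogen and a triple bond to N7, and N7 is joined to S2. N7 bears a formal positive charge and S2 a formal negative charge. In the alkene, C6 carries one hydrogen and is doubly bonded to C8, and C8 carries two methyl groups. Two bonds form, C9-C8 and S2-C6, and none breaks as drawn. C8-C6 drops to a single bond, and C9-N7 is drawn as a double bond in the product. Each product is a neutral ring of five atoms, running S2, N7, C9, C8, C6, with the two methyl groups on C8 and the varied group on C6, which is drawn as a stereocentre of one configuration.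

Either member's barrier starts from the separated molecules; one set of geometries, from B3LYP-D3(BJ)/def2-SVP, serves both levels; a gap is called only where it is larger than 1.0 kcal/mol; the barriers are told in electronic energy, in the gas phase.

At B3LYP-D3(BJ)/def2-SVP one finds a barrier of 6.1 kcal/mol for the 2-fluorophenyl member and of 4.2 kcal/mol for the formyl member: the formyl member has the lower one, by 1.9 kcal/mol.

For the 2-fluorophenyl member the barrier at ωB97M-V/def2-TZVP is 12.0 kcal/mol, for the formyl member it is 9.2 kcal/mol; the formyl member's is the lower by 2.8 kcal/mol.

The 2-fluorophenyl member's barrier moves by +5.9 kcal/mol from B3LYP-D3(BJ)/def2-SVP to ωB97M-V/def2-TZVP, the formyl member's by +5.0 kcal/mol; the gap, the formyl member's barrier less the 2-fluorophenyl member's, goes from -1.9 kcal/mol to -2.8 kcal/mol: a move of 0.9 kcal/mol.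

Across 522 counted pairs of 364 reactions in this class, 5.1 kcal/mol is the median size of a barrier's move and 0.4 kcal/mol that of a gap's; eight of ten gaps move by 0.8 kcal/mol or less; 284 of the pairs have a gap that is called at B3LYP-D3(BJ)/def2-SVP: at ωB97M-V/def2-TZVP the order is kept in 243 of these, turned round in none and too close to call in 41; this pair is among those counted.

With a further pair of the class in view, the gap at ωB97M-V/def2-TZVP is estimated as the gap at B3LYP-D3(BJ)/def2-SVP, plus or minus 0.8 kcal/mol in eight cases of ten; a barrier by itself moves by 5.1 kcal/mol in the median, at least twice as far as a gap (0.4 kcal/mol); the 0.8 kcal/mol comes from the spread of the gaps' moves and holds nothing of the error of either level.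

For this pair the gap's move is 0.9 kcal/mol: beyond the 0.8 kcal/mol of eight in ten; and the order stands: the lower barrier is the formyl member's at B3LYP-D3(BJ)/def2-SVP and at ωB97M-V/def2-TZVP.

How often such an estimate holds was counted on some computed cases of the class; for further cases it may hold less often.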